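How high is the barrier when this aryl bromide meets its copper complex? The aryl bromide and the copper complex appear in this step: `COc1ccc(/C=C2/CN(C)/C(=N/c3cc[c:2]([Br:6])cc3)S2)cc1.[Cu:4]<-1(<-[NH:3](CC[NH]1C)C)[N:5]1C(CCC1)=[O:1]>>[Cu:4]<-1([Br:6])(<-[NH:3](CC[NH]1C)C)([c:2]1ccc(cc1)/N=C1/N(C)C/C(=C/c2ccc(OC)cc2)S1)[N:5]1CCCC1=[O:1]`. The step is the cleavage of an aryl-halogen bond at a neutral copper complex, an oxidative addition. In the drawing Cu4-C2 and Cu4-Br6 form, and C2-Br6 breaks. The source of both geometries and energies is a neural network potential, OrbMol v2. At the start Cu4 holds dimethylethylenediamine and a deprotonated pyrrolidinone. An arrow in the drawing is a bond whose two electrons come from the ligand. The pyrrolidinone ring holds N5 and the carbonyl carbon bearing O1, and H3 sits on a nitrogen of the diamine. On the aryl ring Br6 is bonded to C2, and an imino nitrogen is bonded to the ring carbon para to C2. That imino nitrogen leads to a ring holding sulfur and a methylated nitrogen, and a methoxyphenyl group sits on the alkene attached to that ring. The two molecules make up a single complex at the start. At the start the aryl halide lies beside the complex and is not bound to Cu4, so the barrier holds its whole approach.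

The forecaster saw the structures, the type of step, the method and a remark on the start, but no number. The forecaster read the starting copper as an electron-rich centre, with the anionic nitrogen N5 and the diamine both pushing density onto Cu4, yet reaching copper(III) still looked costly. It reasoned that the linear nitrogen-copper-nitrogen arrangement had to bend and that the favourable contact of the encounter complex had to be given up. The forecaster judged the aryl bromide unactivated, its para imino nitrogen donating mildly into the ring and leaving the carbon-bromine antibonding orbital about where it was, and it reasoned that the gas phase offered no stabilisation for the charge separation building as bromide moved toward copper. The barrier was therefore judged fairly high. The product, a crowded copper(III) species carrying aryl, bromide, amidate and diamine, seemed a poor home for electrons, and the loss of the strong carbon-bromine bond made the step look uphill. For an uphill step it expected a late, product-like saddle, kept compact with copper, carbon and bromine held together, Cu4-C2 already near a bonded length and C2-Br6 well stretched.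

OrbMol v2 was fitted to ωB97M-V/def2-TZVPD, and a small network trained at this level on similar steps corrected its electronic energies. All three points were computed with paired spins, as a singlet. Barriers count from the starting minimum, in gas-phase electronic energy, except where stated. This step carries an 18.5 kcal/mol barrier in electronic energy. One arrangement and conformer of the partners was followed, and a lower one may exist. Alongside it stands 18.5 kcal/mol as the free energy of activation at 298 K and one atmosphere (Grimme's treatment of low modes). Thermal terms were taken from the potential without the correction. The step ends 12.3 kcal/mol above its start in electronic energy, which leaves a return barrier of 6.2 kcal/mol in electronic energy. In free energy at 298 K the end lies at 12.5 kcal/mol against the start.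

The geometry of the step runs as follows. At the top of the barrier C2-Br6 measures 2.22 Å; it is 1.90 Å in the starting form and 3.10 Å in the final form. Cu4-C2 is 2.06 Å at the top of the barrier and 1.91 Å in the final form. At the top of the barrier Cu4-Br6 is 2.38 Å, in the final form 2.37 Å. Cu4-N5 is 1.98 Å at the top of the barrier and 1.90 Å in the final form. The angle C2-Cu4-Br6 is 59° at the top of the barrier and 92° in the final form, and the angle N5-Cu4-C2 goes from 100° at the top of the barrier to 83° in the final form. At the top of the barrier the contact H3···O1 stands at 1.8 Å; it is 2.0 Å in the starting form and 2.0 Å in the final form.

The forecast can now be marked against these values. For the barrier in electronic energy the forecast stood at 30.0 kcal/mol, 11.5 kcal/mol too high, and for end minus start in electronic energy the guess stood at 14.0 kcal/mol, 1.7 kcal/mol too high. The guess of 1.98 Å for Cu4-C2 at the saddle point lay 0.08 Å too short, and for C2-Br6 in the transition structure the guess was 2.25 Å, 0.03 Å too long. Copper holds one nitrogen of the chelating ligand only loosely at the end of this step.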